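`COC(=O)[C:1]1=[C:6](Br)[C@@H:3]2CC[C@H:4]1[C:9]2=[O:7]>>COC(=O)[C:1]1=[CH:4]CC[CH:3]=[C:6]1Br.[C-:9]#[O+:7]`

`COC(=O)[C:1]1=[C:6](F)[C@@H:3]2CC[C@H:4]1[C:9]2=[O:7]>>COC(=O)[C:1]1=[CH:4]CC[CH:3]=[C:6]1F.[C-:9]#[O+:7]`

The two reactions shown share their class: either one, taken from left to right as drawn, is a cheletropic loss of carbon monoxide from a cyclic ketone to a diene.

The single change between the two structures is the halogen on C6: the bromo member carries bromine there, the fluoro member fluorine. In each reaction the left-hand side is one molecule, a bridged ketone: a six-membered ring with a carbonyl bridge across it and an ester group on the ring. The right-hand side is two molecules: a six-membered ring with two ring double bonds, and carbon monoxide. On the left, the bridge atom C9 is bonded to C3 and to C4. C3-C9 breaks and C4-C9 breaks, and C9 stands with O7 as a molecule of its own, with C9-O7 drawn as a triple bond in place of a double bond. In the ring, C6-C1 drops to a single bond, C3-C6 rises to a double bond and C1-C4 rises to a double bond. The halogen stands on C6 on both sides. C6 is itself an atom whose bonds change, at C3-C6 and C6-C1. It is next to C3, which is bonded to C9 on the left-hand side, and two bonds away from C4.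

Lower means more negative or less positive, and a lower member is named only where the two differ by more than 1.0 kcal/mol; the same structures, those optimised in the gas phase, are used in both media; both reaction energies are defined alike: the difference between the separate, relaxed molecules of the two sides, with the left-hand side subtracted; the four reaction energies are electronic energies, computed at B3LYP-D3(BJ)/def2-SVP.

For the reaction energy in the gas phase the calculation returns 13.5 kcal/mol for the bromo member and 11.4 kcal/mol for the fluoro member; the two differ by 2.1 kcal/mol, with the fluoro member the lower.

The bromo member has a reaction energy of 14.3 kcal/mol in a conductor-like polarizable continuum model of acetonitrile, the fluoro member one of 12.8 kcal/mol: a difference of 1.5 kcal/mol, and the fluoro member lies lower.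

Subtracting the bromo member's reaction energy from the fluoro member's gives the energy of a formal exchange: the fluoro member's reaction forwards, the bromo member's backwards.

The bromo member's reaction energy shifts by +0.8 kcal/mol between the gas phase and the conductor-like model of acetonitrile; the fluoro member's shifts by +1.4 kcal/mol; the difference between the two changes by 0.6 kcal/mol, from -2.1 kcal/mol to -1.5 kcal/mol.

In this class, where 320 pairs of 264 reactions are counted, signs aside, the median is 2.3 kcal/mol for a reaction energy's shift and 0.4 kcal/mol for a difference's change, and 0.9 kcal/mol bounds the change in eight pairs out of ten; ranking is possible in the gas phase for 192 pairs: in the conductor-like model of acetonitrile the ranking comes out the same in 175, opposite in none, too close to call in 17; this pair was itself counted.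

On a further pair from this class, take the difference as it stands in the gas phase and use that value in the conductor-like model of acetonitrile: eight pairs out of ten stay within 0.9 kcal/mol; the lower member stays the lower in 175 of 192 pairs that can be ranked; one reaction energy alone shifts by 2.3 kcal/mol in the median, at least double the 0.4 kcal/mol of a difference; whether the continuum model is right in itself, these counts do not say.

This pair's own difference changes by 0.6 kcal/mol between the two settings, within the rule's 0.9 kcal/mol; the fluoro member stays the lower member, in the gas phase and in the conductor-like model of acetonitrile.

How often such an estimate holds was counted on some computed cases of the class; for further cases it may hold less often.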